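Student: How do these two molecules join up, and how high is the climb on the way?

Tutor: Let us begin with the drawing, because a good deal can be read from it: `COc1ccc([N:6]=[N+:9]=[N-:1])cc1.C/[CH:8]=[CH:4]\[N+](=O)[O-]>>COc1ccc([N:6]2[N:9]=[N:1][C@H:4]([N+](=O)[O-])[C@@H:8]2C)cc1`. Look at the azide. N6 is the nitrogen bonded to the aryl ring, and that ring carries a methoxy group opposite the azide. N9, in the middle of the chain, has the formal positive charge, and N1, at the open end, has the formal negative charge. Now look at the alkene. C4 bears the nitro group and one hydrogen. C8, its partner in the double bond, bears the methyl group and one hydrogen. As drawn, the methyl and nitro groups stand on the same side of that double bond.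

Next, compare the two sides of the arrow. Two bonds form, N6-C8 and N1-C4. C8-C4 drops to a single bond, and so does N6-N9. The new ring has five members, three nitrogens in a row and two carbons, and the aryl ring stays on N6. The nitro group stays on C4 and the methyl group on C8.

The step drawn here, read from left to right, is a 1,3-dipolar cycloaddition of an azide to an alkene.

Three things stay open, and the drawing answers none of them: where the transition state lies, how high it stands, and whether it is early or late. We will walk along the path and take them as they arrive. For the numbers, the level is B3LYP-D3(BJ)/def2-SVP in the gas phase, the energies are given in electronic energy and a barrier is counted from the complex of the two partners, unless something else is named. For the bonds, the bond orders are of Wiberg's kind, in the IAO basis and the charges are IAO charges.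

Take N6 with C8 and N1 with C4: 1% of the way along the stretch of the path in which the bonds change, the electronic energy at B3LYP-D3(BJ)/def2-SVP in the gas phase lies 11.0 kcal/mol above the complex of the two partners; N6-C8 measures 2.55 Å (bond order 0.06), N1-C4 measures 2.63 Å (0.04).

Where does the transition state lie? The transition state is reached at 46% of the stretch of the path in which the bonds change.

How high is that saddle point? The calculation gives a barrier of 22.1 kcal/mol in electronic energy above the complex of the two partners at B3LYP-D3(BJ)/def2-SVP in the gas phase. Right beside it stands a barrier of 23.7 kcal/mol in electronic energy above the complex of the two partners at ωB97M-V/def2-TZVP//B3LYP-D3(BJ)/def2-SVP in the gas phase.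

Is this transition state early or late? Early or late is judged here by the bond orders: on average the two forming bonds have come 37% of their way at the transition state (early under 40%, late over 60%), which makes it early; the place on the way, in per cent of the stretch, is a second measure. The path runs in one stage.

Now look again at the pairs N6 with C8 and N1 with C4: 74% of the way along the stretch of the path in which the bonds change, the electronic energy at B3LYP-D3(BJ)/def2-SVP in the gas phase lies 11.9 kcal/mol above the complex of the two partners; N6-C8 measures 1.78 Å (bond order 0.71), N1-C4 measures 1.84 Å (0.71).

From the point at 74% of that stretch the energy has 25.9 kcal/mol yet to fall to the minimum at the product end of the path. The step comes out with a reaction energy that comes to -14.0 kcal/mol in electronic energy between the minima at the two ends of the path at B3LYP-D3(BJ)/def2-SVP in the gas phase.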